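`COC[N:5]=[N+:1]=[N-:8].Brc1ccc([C:9]#[CH:6])cc1`

We have two bonds to make on this board, N5-C6 and N8-C9, and the reaction as drawn is `COC[N:5]=[N+:1]=[N-:8].Brc1ccc([C:9]#[CH:6])cc1>>COC[n:5]1[n:1][n:8][c:9](-c2ccc(Br)cc2)[cH:6]1`. No bond is drawn as broken outright: N5 stays linked to N1, N1 stays linked to N8, and C6 stays linked to C9.

Let us take the partners one at a time. On the left stands the azide `COC[N:5]=[N+:1]=[N-:8]`. Its three nitrogens run in a chain, N5, N1, N8. N1 is the central atom and carries the formal positive charge, N8 is the terminal atom and carries the formal negative charge, and N5 bears the methoxymethyl group. Beside it stands the alkyne `[CH:6]#[C:9]c1ccc(Br)cc1`. Its two acetylenic carbons are C9 and C6: C9 carries the para-bromophenyl ring, and C6 carries the one hydrogen.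

Now the right-hand side, `COC[n:5]1[cH:6][c:9](-c2ccc(Br)cc2)[n:8][n:1]1`. We read round the new ring: N5, N1, N8, C9, C6, and back to N5. The product ring has five atoms, three of nitrogen and two of carbon. The methoxymethyl group is still on N5, the bromophenyl ring is still on C9, and the hydrogen is still on C6.

As drawn, from left to right, this step is a 1,3-dipolar cycloaddition of an azide to an alkyne.

We turn to the path from the reactant end and keep our eyes on N5-C6 and N8-C9. For the numbers that come, unless the sentence names something else, read every energy as electronic energy at B3LYP-D3(BJ)/def2-SVP in the gas phase and every barrier as measured from the complex of the two partners. For the changes in the bonds, the bond orders are of Wiberg's kind, in the IAO basis and the charges are IAO charges.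

Where on the path does the top of the climb lie? The transition state is reached at 31% of the stretch of the path in which the bonds change. How high is that saddle point? The calculation finds a barrier of 20.8 kcal/mol at B3LYP-D3(BJ)/def2-SVP in the gas phase, in electronic energy, above the complex of the two partners. Right beside it we write a barrier of 24.6 kcal/mol at ωB97M-V/def2-TZVP//B3LYP-D3(BJ)/def2-SVP in the gas phase, in electronic energy, above the complex of the two partners. Is this transition state early or late? Early or late is judged here by the bond orders: on average the two forming bonds have come 22% of their way at the transition state (early under 40%, late over 60%), which makes it early; the place on the way, in per cent of the stretch, is a second measure. The path runs in one stage.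

What do N5-C6 and N8-C9 look like beyond the transition state? 51% into the stretch of the path in which the bonds change, the electronic energy at B3LYP-D3(BJ)/def2-SVP in the gas phase stands at 14.1 kcal/mol above the complex of the two partners; N5-C6 is 1.92 Å long (bond order 0.59), N8-C9 is 2.03 Å long (0.55). And which lengths do N5-C6 and N8-C9 reach close to the end of the stretch? 97% into that stretch the energy stands at -47.5 kcal/mol; N5-C6 is 1.44 Å long (bond order 1.18), N8-C9 is 1.46 Å long (1.19). The point at 97% of that stretch is not the path's end: its energy stands 19.3 kcal/mol above the minimum at the product end of the path. Over the whole step the calculation gives a reaction energy of -66.8 kcal/mol at B3LYP-D3(BJ)/def2-SVP in the gas phase, in electronic energy, between the minima at the two ends of the path.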